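`CCOC(C)(C)[CH:6]=[O+:9][BH-:4](C)C`

The bond to be made is H4-C6 and the bond to be broken is B4-H4, in the reaction `CCOC(C)(C)[CH:6]=[O+:9][BH-:4](C)C>>CCOC(C)(C)[CH2:6][O:9][B:4](C)C`. The step drawn here, read from left to right, is a hydride shift from boron to carbon in the Lewis adduct of a borane and a carbonyl compound. In the reactant, C6 carries one hydrogen, stands in a double bond to O9 and is joined to a carbon that bears two methyl groups and an ethoxy group. O9 carries a formal positive charge and is bonded to B4. B4 carries a formal negative charge and has four substituents: H4, O9 and two methyl groups. Reactant and product are isomers, and the product is drawn with no formal charges. Its C6 is a methylene carbon with two hydrogens, the former H4 among them. C6-O9 drops to a single bond, which leaves O9 with two neighbours, C6 and B4. The B4 of the product has three substituents: O9 and the two methyl groups. Every structure stays as optimised in the gas phase; a solvent model changes the energy alone; one level serves throughout, B3LYP-D3(BJ)/def2-SVP, and the energies are electronic; each barrier stands above the reactant at its lowest located minimum. This step's barrier is 14.8 kcal/mol in a conductor-like polarizable continuum model of acetonitrile and 15.6 kcal/mol in the SMD (solvation model based on density) continuum model of acetonitrile: a change of +0.8 kcal/mol. Taking the 257 counted steps of the class together, the shift of the barrier has +0.6 kcal/mol as its median and +0.3 kcal/mol to +0.8 kcal/mol as the span of eight in ten; this step is one of the counted; it lies at the upper edge of that span. With a further step of the class in view, add 0.6 kcal/mol to its barrier in the conductor-like model of acetonitrile to estimate the one in the SMD model of acetonitrile, the margin being 0.3 kcal/mol, the span's greatest distance from the median; the margin speaks of the shift alone and leaves open whether either model is right. Taking this step as the case, 14.8 kcal/mol plus 0.6 kcal/mol is 15.4 kcal/mol; in the SMD model of acetonitrile the calculation finds 15.6 kcal/mol, a distance of 0.2 kcal/mol, inside the margin; without the 0.6 kcal/mol of the rule the gap is 0.8 kcal/mol.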